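Here is the step as drawn: `c1(CNC(c2c(N[C:1]([O:6][C:5](C)(C)[CH3:9])=[O:8])c3c(s2)nc(cc3C)C)=O)ccc(cc1)F>>c1(C)c2c(N[C:1]([OH:8])=[O:6])c(C(NCc3ccc(F)cc3)=O)sc2nc(c1)C.C[C:5](C)=[CH2:9]`.

The forecaster reasoned that the tertiary centre C5 would strongly favour a polar, ion-pair-like transition state. This is a loss of isobutene from a tert-butyl carbamate. I check the drawn atoms myself. The carbamate nitrogen is bonded to C1. C1 carries O8 as its carbonyl oxygen and O6 as its single-bonded oxygen. O6 is bonded to C5, the central carbon of the tert-butyl group. C9 is one of the three methyl carbons on C5, and H9 is one of the hydrogens on C9. Three bonds on my list are drawn as made or lost. O8-H9 forms. O6-C5 breaks. C9-H9 breaks. Three more change their drawn type. C1-O8 drops to a single bond. C1-O6 becomes double. C5-C9 turns into a double bond. I commit to that reading.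

The forecaster thought positive charge would build at C5, stabilised by its methyl groups. It reasoned that the carbamate unit would take on carboxylate-like negative charge. The forecaster expected O6-C5 to stretch far beyond a normal single bond, well ahead of the proton transfer. C9-H9 should be only moderately stretched, with the proton closer to carbon than to oxygen. The forecaster reasoned that the cation-like fragment would acidify H9 and that the basic O8 would pull on it. The forecaster argued that the nitrogen lone pair would make O8 more basic than in a simple ester. That should lower the barrier slightly relative to a tert-butyl ester. The forecaster reasoned that the gas phase would offer no support for charge separation, and that this would push the barrier up.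

Now I need real numbers. The neural network potential OrbMol v2 supplied both energies and geometries. The potential approximates ωB97M-V with def2-TZVPD. The electronic energies were corrected by a small network taught on like steps at the potential's target DFT level. The zero is the reactant-side minimum, with gas-phase electronic energy.

How high is the step? The computation shows a 43.0 kcal/mol barrier. The blind guess of 40.0 kcal/mol for the barrier proved 3.0 kcal/mol too low. Next I ask what the whole step costs. The answer is a 13.3 kcal/mol reaction energy, from start to end of the path, where the products remain together as one complex. The barrier rests on one initial conformer.

Now the bonds, one at a time. GFN2-xTB provided the bond orders, of Wiberg's kind. I begin with the new bond, O8-H9. The product has an O8-H9 separation of 0.98 Å at the end of the path. The saddle point shows O8-H9 measuring 1.39 Å. Its bond order comes with that picture: O8-H9 with a bond order of 0.29.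

I move to the two carbon-oxygen bonds at C1. At the saddle point I see C1-O8 with a bond order of 1.35 and C1-O6 with a bond order of 1.46. The isobutene fragment shows C5-C9 with a bond order of 1.37.

The O6-C5 bond comes next. The saddle point has O6-C5 with a bond order of 0.20. The reactant has O6-C5 of length 1.46 Å at the reactant end of the path. The saddle point has an O6-C5 distance of 2.19 Å. The guess of 2.35 Å for O6-C5 proved 0.16 Å too long.

That leaves C9-H9. The saddle point has C9-H9 with a bond order of 0.53. The reactant has C9-H9 at 1.09 Å at the reactant end of the path. The saddle point has C9-H9 of length 1.26 Å. The guess of 1.30 Å for C9-H9 ended up 0.04 Å too long. The electronic energies contain no zero-point energy, and a hydrogen moves in this step.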